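`C[C@@:7]1([CH:6]=O)[CH:9]=[CH:4][CH:2]=[C:5]1Cl>>C[C:7]1=[C:5](Cl)[CH:2]=[CH:4][C@H:9]1[CH:6]=O`

`C[C@:7]1([CH:6]=O)[CH:9]=[CH:4][CH:2]=[C:5]1c1ccc(C(F)(F)F)cc1>>C[C:7]1=[C:5](c2ccc(C(F)(F)F)cc2)[CH:2]=[CH:4][C@@H:9]1[CH:6]=O`

Read from left to right, both reactions drawn here are of one class: each is a [1,5]-sigmatropic shift of an acyl group around a cyclopentadiene ring.

The ring, the methyl group and the formyl group stay the same in the chloro member and the 4-(trifluoromethyl)phenyl member. Each reactant is built on a five-membered carbon ring. C7 is the quaternary ring carbon, and it carries the methyl group and the formyl group, whose carbon is C6. From C7 the ring runs through C9, C4, C2 and C5 and closes back onto C7. The drawn double bonds are C9-C4 and C2-C5, and C9, C4 and C2 each carry one hydrogen.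

In both members the formyl group shifts from C7 to its ring neighbour C9: C6-C9 forms and C6-C7 breaks in the same step. Around the ring, C7-C5 rises to a double bond and C4-C2 rises to a double bond, while C9-C4 drops to a single bond and C2-C5 drops to a single bond.

The one group that differs stands on C5: a chlorine atom in the chloro member, a 4-(trifluoromethyl)phenyl group in the other. C5 is bonded directly to C7, the atom that parts with C6, so this group stands next to a reacting atom and two ring bonds away from C9.

Each product is again a cyclopentadiene. C9 carries one hydrogen and the formyl group, C7 keeps the methyl group, and C5 keeps the varied group.

Two barriers that lie 1.0 kcal/mol or less apart count as too close to call; one set of geometries, from B3LYP-D3(BJ)/def2-SVP, serves both kinds of energy, and the harmonic frequencies come from there too; the level and the medium stay the same throughout: B3LYP-D3(BJ)/def2-SVP, in the gas phase; either member's barrier starts from the reactant at its lowest located minimum; the free energies are for 298.15 K, each molecule taken as an ideal gas at 1 atm. For the chloro member the barrier in electronic energy is 14.0 kcal/mol, for the 4-(trifluoromethyl)phenyl member it is 16.1 kcal/mol, a gap of 2.1 kcal/mol with the chloro member as the lower. In free energy the calculation gives 13.7 kcal/mol for the chloro member and 15.4 kcal/mol for the 4-(trifluoromethyl)phenyl member; between the two lies a gap of 1.7 kcal/mol, the chloro member being the lower. Going from electronic energy to free energy, the barrier of the chloro member moves by -0.3 kcal/mol, that of the 4-(trifluoromethyl)phenyl member by -0.7 kcal/mol; taken as the 4-(trifluoromethyl)phenyl member's barrier less the chloro member's, the gap is +2.1 kcal/mol in electronic energy and +1.7 kcal/mol in free energy, a move of 0.4 kcal/mol. With 155 pairs of 129 reactions of this class counted, the median size of a barrier's move is 0.6 kcal/mol, that of a gap's move 0.5 kcal/mol; 1.0 kcal/mol or less is the move of eight gaps in ten; the order that is called in electronic energy, in 65 pairs, stands in free energy in 55, is turned round in none and is too close to call in 10; this pair is one of those counted. Should a further pair of this class come up, take the gap in electronic energy as the estimate of the gap in free energy, usually to within 1.0 kcal/mol; a barrier by itself moves by 0.6 kcal/mol in the median, more than a gap (0.5 kcal/mol) but less than twice as far; these numbers leave aside how near the harmonic treatment comes to the truth. The gap of this pair moves by 0.4 kcal/mol, which lies within the 1.0 kcal/mol that covers eight cases of ten; the order of the two holds, with the chloro member the lower in electronic energy as in free energy.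

How often such an estimate holds was counted on some computed cases of the class; for further cases it may hold less often.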